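`COC/[CH:9]=[N+:5]1\CCC(=O)[N-:3]1.C[N:6]=[CH2:4]`

The reacting atoms form a ring of five atoms at the saddle point of this step, and those five are C9, N5, N3, N6 and C4: `COC/[CH:9]=[N+:5]1\CCC(=O)[N-:3]1.C[N:6]=[CH2:4]>>COC[C@@H:9]1[N:5]2CCC(=O)[N:3]2[N:6](C)[CH2:4]1`.

What do the drawn partners bring to that ring? In `COC/[CH:9]=[N+:5]1\CCC(=O)[N-:3]1`, C9 carries the methoxymethyl group and is doubly bonded to N5, which bears the positive charge. N5 is singly bonded to N3, which bears the negative charge and stands next to the carbonyl group. In `[CH2:4]=[N:6]C`, C4 is doubly bonded to N6, which carries the methyl group.

Two bonds form, C9-C4 and N3-N6. C9-N5 drops to a single bond, and C4-N6 drops to a single bond.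

The step drawn here, read from left to right, is a 1,3-dipolar cycloaddition of an azomethine imine to an imine. This way round is one of two ways in which these two partners could add; calculation alone does not settle which way such partners take in an experiment.

The saddle point, exo in shape, and the minima on both sides were optimised at B3LYP-D3(BJ)/def2-SVP. Every other level here is a single point on those structures. How high is the barrier, what energy separates the two sides, and how far do these numbers differ from level to level?

Unless something else is named, barriers are counted from the separated molecules and given in electronic energy, in the gas phase, at B3LYP-D3(BJ)/def2-SVP. The calculation gives a barrier of 10.0 kcal/mol in electronic energy above the separated molecules at B3LYP-D3(BJ)/def2-SVP in the gas phase. Across the whole step stands a reaction energy of -17.6 kcal/mol in electronic energy between the separate, relaxed molecules of the two sides at B3LYP-D3(BJ)/def2-SVP in the gas phase.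

What do single points at M06-2X/6-311+G(d,p) give for those structures? The saddle point has a barrier of 13.5 kcal/mol in electronic energy above the separated molecules at M06-2X/6-311+G(d,p)//B3LYP-D3(BJ)/def2-SVP in the gas phase. The two sides of the step come to a reaction energy of -19.2 kcal/mol in electronic energy between the separate, relaxed molecules of the two sides at M06-2X/6-311+G(d,p)//B3LYP-D3(BJ)/def2-SVP in the gas phase. How far does that barrier lie from the one at the geometry's own level? In electronic energy in the gas phase, the change from B3LYP-D3(BJ)/def2-SVP to M06-2X/6-311+G(d,p)//B3LYP-D3(BJ)/def2-SVP raises the barrier, counted from the separated molecules, by 3.5 kcal/mol.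

Next come the single points at PBE0-D3(BJ)/def2-TZVP. Here the saddle point has a barrier of 12.3 kcal/mol in electronic energy above the separated molecules at PBE0-D3(BJ)/def2-TZVP//B3LYP-D3(BJ)/def2-SVP in the gas phase. The two sides of the step come to a reaction energy of -19.5 kcal/mol in electronic energy between the separate, relaxed molecules of the two sides at PBE0-D3(BJ)/def2-TZVP//B3LYP-D3(BJ)/def2-SVP in the gas phase. And the distance from the geometry's own level? In electronic energy in the gas phase, the change from B3LYP-D3(BJ)/def2-SVP to PBE0-D3(BJ)/def2-TZVP//B3LYP-D3(BJ)/def2-SVP raises the barrier, counted from the separated molecules, by 2.3 kcal/mol.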